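Good morning, everyone. Let us begin at the reactant end of the path, with two separate molecules on the board and every bond as drawn. Here is the step, with labels on the reacting atoms: `CC[C:6]#[N+:4][CH2-:1].C1C[CH:3]=[CH:9]O1>>CC[C:6]1=[N:4][CH2:1][C@@H:9]2OCC[C@H:3]12`. As drawn, from left to right, this step is a 1,3-dipolar cycloaddition of a nitrile ylide to an alkene.

Take the open-chain molecule now, `CC[C:6]#[N+:4][CH2-:1]`. You can read three labelled atoms in a row off it. C1 is a methylene end and bears the formal negative charge. N4 stands in the middle and bears the formal positive charge. C6 is joined to N4 by a triple bond and carries an ethyl group.

Now take the other molecule, `C1C[CH:3]=[CH:9]O1`. It is a ring of five atoms, four carbons and one oxygen. C3 and C9 are the two carbons of its double bond. C9 is joined to the ring oxygen, and C3 is joined to a ring methylene.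

Compare the two sides of the arrow and you can read off what has to happen. C6-C3 forms, and C1-C9 forms. C3-C9 drops to a single bond. On the right, N4 is joined to C6 by a double bond and to C1 by a single bond, and no formal charge remains. The product, `CC[C:6]1=[N:4][CH2:1][C@@H:9]2OCC[C@H:3]12`, holds two five-membered rings. C3-C9 is the bond they share.

With those structures in front of you, you can follow the path, and for that you need the ground rules. For the numbers from here on, the level is B3LYP-D3(BJ)/def2-SVP in the gas phase, the energies are given in electronic energy and a barrier is counted from the complex of the two partners, unless something else is named. The bond orders are of Wiberg's kind, in the IAO basis.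

Put your eye on the two new bonds, C6-C3 and C1-C9. The point at 2% of the stretch of the path in which the bonds change has an electronic energy at B3LYP-D3(BJ)/def2-SVP in the gas phase of 6.9 kcal/mol above the complex of the two partners, with 2.74 Å for C6-C3 (bond order 0.05), 2.88 Å for C1-C9 (0.05).

Stay with C6, C3, C1 and C9 as you go on. Where does the transition state lie? 35% of the stretch of the path in which the bonds change lies before the transition state. How high does it stand? You get an 11.8 kcal/mol barrier above the complex of the two partners, in electronic energy at B3LYP-D3(BJ)/def2-SVP in the gas phase. Next to that figure goes a 13.2 kcal/mol barrier above the complex of the two partners, in electronic energy at ωB97M-V/def2-TZVP//B3LYP-D3(BJ)/def2-SVP in the gas phase. How far have C6-C3 and C1-C9 come at that point? Early or late is judged here by the bond orders: on average the two forming bonds have come 24% of their way at the transition state (early under 40%, late over 60%), which makes it early; the place on the way, in per cent of the stretch, is a second measure. The path has a single stage.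

Look once more at C6-C3 and C1-C9. The point at 98% of the stretch of the path in which the bonds change has an electronic energy at B3LYP-D3(BJ)/def2-SVP in the gas phase of 48.3 kcal/mol below the complex of the two partners, with 1.77 Å for C6-C3 (bond order 0.90), 1.64 Å for C1-C9 (0.93). From the point at 98% of that stretch the energy has 18.3 kcal/mol yet to fall to the minimum at the product end of the path. The step as drawn has a reaction energy that comes to -66.6 kcal/mol between the minima at the two ends of the path, in electronic energy at B3LYP-D3(BJ)/def2-SVP in the gas phase. B3LYP-D3(BJ)/def2-SVP puts this step's reaction energy too high: on the same geometries ωB97M-V/def2-TZVP gives -74.8 kcal/mol.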